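I start with the drawing: `C/[CH:7]=[CH:5]/[CH2:11][O:8][c:6]1cc[c:9](C(N)=O)[cH:2][cH:4]1>>C[C@H:7]([CH:5]=[CH2:11])[C@@H:4]1[C:6](=[O:8])C=C[C:9](C(N)=O)=[CH:2]1`. A methyl group sits on C7. C7 is double-bonded to C5, and C5 carries the methylene carbon C11. C11 is tied to O8, and O8 sits on the ring carbon C6. C4 is a ring neighbour of C6 and carries a hydrogen. The carboxamide group stands on C9, across the ring from C6.

Now the bonds. C4-C7 forms. O8-C11 breaks. C6-O8 rises to a double bond. C11-C5 rises to a double bond. C5-C7 drops to a single bond. C4-C6 drops to a single bond. I commit to that reading of the drawing.

The step drawn here, read from left to right, is a Claisen-type [3,3]-sigmatropic rearrangement of an allyl vinyl or allyl aryl ether, sulfide or amine.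

The path I follow runs through a boat transition state. The forecaster reasoned that the boat would suffer eclipsing across the forming and breaking bonds. It thought the two allyl-like fragments would overlap less favorably. The forecaster argued that the methyl group on C7 would add to the cost in the boat. It judged that the barrier should sit above that of a chair path.

For the end of the step, the forecaster reasoned that the loss of the benzene ring would cost energy. It expected the new carbonyl and the new carbon-carbon bond to offset that cost. It also thought the conjugation of the amide with the dienone would help. It concluded that the step should release energy.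

Now I need an energy. Here the level is ωB97M-V/def2-TZVP//B3LYP-D3(BJ)/def2-SVP in the gas phase, energies are told in electronic energy and a barrier is measured from the reactant at its lowest located minimum, save where something else is named. The climb to the saddle point comes to a 42.6 kcal/mol barrier at ωB97M-V/def2-TZVP//B3LYP-D3(BJ)/def2-SVP in the gas phase, in electronic energy, above the reactant at its lowest located minimum. The blind forecast of 37.0 kcal/mol for the barrier in electronic energy above the reactant at its lowest located minimum at ωB97M-V/def2-TZVP//B3LYP-D3(BJ)/def2-SVP in the gas phase came out 5.6 kcal/mol too low.

That is one number for this saddle point, and I go on to the next kind of energy. With zero-point energy I write a 40.6 kcal/mol barrier at ωB97M-V/def2-TZVP//B3LYP-D3(BJ)/def2-SVP in the gas phase, in electronic energy with zero-point energy, above the reactant at its lowest located minimum. For enthalpy I write a 40.5 kcal/mol barrier at ωB97M-V/def2-TZVP//B3LYP-D3(BJ)/def2-SVP in the gas phase, in enthalpy, above the reactant at its lowest located minimum. Free energy brings me to a 41.6 kcal/mol barrier at ωB97M-V/def2-TZVP//B3LYP-D3(BJ)/def2-SVP in the gas phase, in free energy (harmonic, 1 atm), above the reactant at its lowest located minimum. Treating the low modes differently, I reach a 41.2 kcal/mol barrier at ωB97M-V/def2-TZVP//B3LYP-D3(BJ)/def2-SVP in the gas phase, in free energy (low modes after Grimme, 1 atm), above the reactant at its lowest located minimum.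

One choice remains. The standard state of a free energy names the concentration at which a dissolved species is counted. I switch to it and note a 41.6 kcal/mol barrier at ωB97M-V/def2-TZVP//B3LYP-D3(BJ)/def2-SVP in the gas phase, in free energy (harmonic, 1 M), above the reactant at its lowest located minimum. With the low modes treated as before, I note a 41.2 kcal/mol barrier at ωB97M-V/def2-TZVP//B3LYP-D3(BJ)/def2-SVP in the gas phase, in free energy (low modes after Grimme, 1 M), above the reactant at its lowest located minimum.

Now I go to where the step leads. The path ends with a reaction energy of 13.5 kcal/mol at ωB97M-V/def2-TZVP//B3LYP-D3(BJ)/def2-SVP in the gas phase, in electronic energy, between the minima at the two ends of the path. I also have a reaction energy of 15.5 kcal/mol at B3LYP-D3(BJ)/def2-SVP in the gas phase, in electronic energy, between the minima at the two ends of the path. Then I note a reaction energy of 11.9 kcal/mol at ωB97M-V/def2-TZVP//B3LYP-D3(BJ)/def2-SVP in the gas phase, in electronic energy, between the reactant and the product, each at its lowest located minimum. The blind forecast of -5.0 kcal/mol for the reaction energy in electronic energy between the reactant and the product, each at its lowest located minimum at ωB97M-V/def2-TZVP//B3LYP-D3(BJ)/def2-SVP in the gas phase came out 16.9 kcal/mol too low.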